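What does a forecaster think of first, shown only `C[C@:3](Oc1ccccc1)([N@@H+:4]1CCc2cc(O)c(O)cc2[C@@H]1CN)[O-:5].[c:10]1(=[O:11])[nH:6]cccc1>>c1c2c(cc(O)c1O)CC[N:4]([C@H]2CN)[C@@:3]([OH:5])(Oc1ccccc1)C.[c:10]1([OH:11])cccc[n:6]1`? The forecaster thought of the charges: an adduct with ammonium and alkoxide centres side by side should be very high in energy. The forecaster reasoned that neutralising it should release a large amount of energy, even if the pyridone would end as its less favoured tautomer. The forecaster concluded that a strongly downhill step should have a very low barrier.

And how far should each proton have moved at the transition state? The forecaster reasoned that O11 would be a poor base until N6 had lost its proton. Negative charge on the pyridone should then make O11 basic enough to pull H4 from N4. The forecaster expected N6-H6 to be clearly lengthened at the saddle point, and the forming H4-O11 contact should remain long.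

What can be tested against all this? As drawn, the step is a proton relay via 2-pyridone that turns a zwitterionic tetrahedral adduct into the neutral one. In the reactant, N4 bears H4 and a formal positive charge, O5 bears a formal negative charge, and N6 of the pyridone bears H6. Two bonds form, O5-H6 and H4-O11, and two break, N4-H4 and N6-H6. How long are the two bonds to hydrogen that must break, before anything has happened to them? The calculation shows N4-H4 of length 1.04 Å at the reactant end of the path and N6-H6 measuring 1.05 Å at the reactant end.

How large is the barrier, and in what kind of energy? Numbers mean gas-phase electronic energy, counted from the starting minimum, unless noted; at the start of the path the molecules form one complex. Both energies and geometries were obtained with the neural network potential OrbMol v2. For this step the computation gives a barrier of 4.4 kcal/mol. The blind guess of 3.0 kcal/mol for the barrier proved 1.4 kcal/mol too low. What separates the two sides in energy? Next comes a reaction energy of -4.1 kcal/mol, from one end of the path to the other, the products lying together as one complex. A single starting conformer stands behind the barrier.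

Now the transition state, and the proton on the nitrogen of the pyridone. The computed structure has N6-H6 measuring 1.34 Å at the saddle. The forecast of 1.25 Å for N6-H6 was 0.09 Å too short. What of the bond that H6 forms at O5? The saddle point shows O5-H6 of length 1.16 Å at the transition state, beside O5-H6 of length 0.99 Å at the path's end.

Can a second measure be set beside these lengths? GFN2-xTB supplied the bond orders, of Wiberg's kind. For the two bonds of H6, the transition state has a bond order of 0.37 for N6-H6 in the transition structure and a bond order of 0.50 for O5-H6. What of C3-O5 and O11-C10, the carbon-oxygen bonds next to the moving protons? The same structure has a bond order of 1.16 for C3-O5 and a bond order of 1.39 for O11-C10.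

Now the other proton, H4. Its two bonds have a bond order of 0.68 for N4-H4 and a bond order of 0.20 for H4-O11. How do the two bonds to nitrogen compare in length? N4-H4 at the saddle point, 1.11 Å, is shorter than N6-H6, 1.34 Å. What length must the new bond at O11 reach? In the product it has H4-O11 of length 0.99 Å at the product end of the path. And at the transition state? The computed structure has H4-O11 at 1.47 Å in the transition structure. The forecast of 1.45 Å for H4-O11 ended up 0.02 Å too short. The potential imitates ωB97M-V/def2-TZVPD. The energy of the saddle point was lowered by three tenths of a kcal/mol, to agree with DFT on like steps.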